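`[Au+:5]<-1(<-[C:4](c2cc(cnc2[NH2:3])-c2sc(NC(=O)C(C)(CC(F)(F)F)C)nc2C)#[C:1]1C)<-[C:2]1N(C(=C(C)N1C)C)C>>[Au:5]([C:4]1c2cc(-c3sc(nc3C)NC(C(CC(F)(F)F)(C)C)=O)cnc2[NH2+:3][C:1]=1C)<-[C:2]1N(C(C)=C(C)N1C)C`. I begin at the trifluoromethyl group at the far end of the chain. A methylene leads me to a carbon with a pair of methyls, and then to an amide. The amide nitrogen sits on a thiazole, and that thiazole carries a methyl. The thiazole hangs on a pyridine. On that pyridine, N3 is an amino group, and C4 sits on the neighbouring ring carbon. C4-C1 is the alkyne, and C1 bears a methyl. Now I reach the metal. Arrows in the drawing mark atoms through which ligands lend electrons to the metal, and arrows from neighbouring carbons stand together for one side-on hold. The ligands on Au5 at the start include a tetramethyl imidazolylidene carbene. I take stock of the step. The step is the closure of a five-membered ring by a neighbouring heteroatom on a gold-bound alkyne. Which bonds change? As drawn, C1-N3 forms while Au5-C1 breaks. The neural network potential OrbMol v2 provided structures and energies. The whole bears one positive charge in all, with no counterion.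

The forecaster had the structures, the type of step, the method and a remark on the start, and no number. The forecaster took the strongly donating carbene to leave the cationic gold a soft, mild acid. It reasoned that gold had to slip toward C4, the aryl-bearing carbon best able to hold a vinyl gold bond, while C1, with its methyl, turned electrophilic. It judged N3 a poor nucleophile, its lone pair delocalised into an electron-poor pyridine, and saw that attack gave up this conjugation. It noted that the endo ring formation forced the rigid aryl-alkyne frame to bend a long way. With nothing in the gas phase to settle the acidic ammonium or take its proton, it judged the step uphill, the gain from turning a pi bond into a sigma bond being offset by ring strain and lost conjugation. It set the distant thiazole amide aside as a spectator. From an uphill step it expected a fairly late saddle point, with gold well slipped and the new bond still well stretched.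

I take the geometry first. C1-N3 moves from 2.28 Å in the transition state to 1.52 Å after the step. The guess of 1.90 Å for C1-N3 at the transition state proved 0.38 Å too short. At the transition state Au5-C1 stands at 2.88 Å; it is 2.26 Å before the step and 3.07 Å after the step. For Au5-C1 at the transition state the forecast stood at 2.75 Å, 0.13 Å too short. Then I look at the alkyne carbons. Before the step Au5-C4 is 2.24 Å, at the saddle point 2.09 Å, after the step 2.05 Å. C4-C1 is 1.23 Å before the step, 1.26 Å at the saddle and 1.34 Å after the step. At the transition state the angle Au5-C4-C1 comes to 117°; it is 75° before the step and 129° after the step. Now the carbene. The angle C2-Au5-C4 moves from 169° in the transition state to 178° after the step. Au5-C2 is 2.04 Å before the step, 2.04 Å in the transition state and 2.05 Å after the step. OrbMol v2 imitates ωB97M-V/def2-TZVPD; a small network taught at that level on similar steps corrected the electronic energies. I turn to the energies. Barriers are counted from the starting minimum, in gas-phase electronic energy, unless said otherwise. The step has a barrier of 19.5 kcal/mol in electronic energy. One starting conformer underlies the barrier. For the barrier in electronic energy the forecast stood at 20.0 kcal/mol, 0.5 kcal/mol too high. The same saddle point carries a barrier of 19.7 kcal/mol in free energy (298 K, one atmosphere, Grimme's treatment of low modes). The correction enters the electronic energy only, and the thermal terms are the potential's own. The end lies 1.9 kcal/mol below the start in electronic energy. The guess for end minus start in electronic energy, 9.0 kcal/mol, ended up 10.9 kcal/mol too high. I note 21.4 kcal/mol in electronic energy for the reverse step. The free energy of the step at 298 K comes to 0.4 kcal/mol. The electronic energies hold no zero-point energy.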